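`FC1(F)C[C:9]([C:1](=[O:7])[O-:6])([N+:2](=[O:8])[O-:10])C1`

The question is how high the barrier of this step stands, and how that number depends on the kind of energy and the level of theory quoted.

The molecule contains a four-membered carbon ring, and one ring carbon bears two fluorines. The ring carbon across from it, C9, carries a carboxylate group through C1, with O6 and O7, and a nitro group through N2, with O8 and O10. The step as drawn is `FC1(F)C[C:9]([C:1](=[O:7])[O-:6])([N+:2](=[O:8])[O-:10])C1>>[O:7]=[C:1]=[O:6].FC1(F)C[C:9](=[N+:2]([O-:8])[O-:10])C1`. As drawn, from left to right, this step is a loss of carbon dioxide from a nitroacetate anion. C1-C9 breaks, and C1 departs with O6 and O7 as carbon dioxide, while the ring keeps C9, N2, O8 and O10. In the drawing, C9-N2 rises to a double bond, O6-C1 rises to a double bond and N2-O8 drops to a single bond.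

The forecaster reasoned that the nitro group would take up the electron pair of the breaking bond and spread the negative charge over O8 and O10 on the way to the saddle point. The forecaster expected this to keep the barrier below that of a simple alkyl carboxylate. The forecaster thought that a double bond from C9 out of the four-membered ring would cost some energy. The two fluorines should help a little by their inductive pull. The forecaster mistook the nitro group, which is neutral overall, for a second charged group, and so argued that the two groups on C9 would repel and that parting them would ease the step. The forecaster concluded that the reaction would run downhill in electronic energy, with stable carbon dioxide and the delocalized nitronate outweighing the cost of the ring double bond.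

What follows is electronic energy at ωB97M-V/def2-TZVP on geometries from B3LYP-D3(BJ)/ma-def2-SVP (with p functions on hydrogen) in a conductor-like polarizable continuum model of water, with each barrier counted from the reactant at its lowest located minimum, wherever nothing else is named; the geometries were optimised in that medium too. The calculation gives a barrier of 19.1 kcal/mol at ωB97M-V/def2-TZVP//B3LYP-D3(BJ)/ma-def2-SVP (with p functions on hydrogen) in a conductor-like polarizable continuum model of water, in electronic energy, above the reactant at its lowest located minimum. The blind forecast of 19.0 kcal/mol for the barrier in electronic energy above the reactant at its lowest located minimum at ωB97M-V/def2-TZVP//B3LYP-D3(BJ)/ma-def2-SVP (with p functions on hydrogen) in a conductor-like polarizable continuum model of water proved 0.1 kcal/mol too low, which counts as a hit.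

One saddle point carries several such numbers, one for each kind of energy. Zero-point energy comes next, with a barrier of 17.1 kcal/mol at ωB97M-V/def2-TZVP//B3LYP-D3(BJ)/ma-def2-SVP (with p functions on hydrogen) in a conductor-like polarizable continuum model of water, in electronic energy with zero-point energy, above the reactant at its lowest located minimum. The enthalpy of activation is the enthalpy difference between the saddle point and the reactant, which takes in the zero-point and thermal terms of both at a given temperature. For this kind of energy the calculation arrives at a barrier of 17.4 kcal/mol at ωB97M-V/def2-TZVP//B3LYP-D3(BJ)/ma-def2-SVP (with p functions on hydrogen) in a conductor-like polarizable continuum model of water, in enthalpy, above the reactant at its lowest located minimum. The answer for free energy is a barrier of 15.9 kcal/mol at ωB97M-V/def2-TZVP//B3LYP-D3(BJ)/ma-def2-SVP (with p functions on hydrogen) in a conductor-like polarizable continuum model of water, in free energy (harmonic, 1 atm), above the reactant at its lowest located minimum. Treating the low modes by Grimme's scheme yields a barrier of 16.3 kcal/mol at ωB97M-V/def2-TZVP//B3LYP-D3(BJ)/ma-def2-SVP (with p functions on hydrogen) in a conductor-like polarizable continuum model of water, in free energy (low modes after Grimme, 1 atm), above the reactant at its lowest located minimum. The other standard state comes with a barrier of 15.9 kcal/mol at ωB97M-V/def2-TZVP//B3LYP-D3(BJ)/ma-def2-SVP (with p functions on hydrogen) in a conductor-like polarizable continuum model of water, in free energy (harmonic, 1 M), above the reactant at its lowest located minimum. With the low modes treated as before, that standard state gives a barrier of 16.3 kcal/mol at ωB97M-V/def2-TZVP//B3LYP-D3(BJ)/ma-def2-SVP (with p functions on hydrogen) in a conductor-like polarizable continuum model of water, in free energy (low modes after Grimme, 1 M), above the reactant at its lowest located minimum.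

The second variable is the level of theory. Level after level on the same structures (the saddle point and the minima on both sides, from B3LYP-D3(BJ)/ma-def2-SVP (with p functions on hydrogen)), the barrier in electronic energy above the reactant at its lowest located minimum in a conductor-like polarizable continuum model of water reads 15.3 kcal/mol at B3LYP-D3(BJ)/ma-def2-SVP (with p functions on hydrogen), 13.1 kcal/mol at B3LYP-D3(BJ)/def2-TZVP, 17.6 kcal/mol at M06-2X/def2-TZVP, 17.3 kcal/mol at ωB97X-D/def2-TZVP and 19.1 kcal/mol at ωB97M-V/def2-TZVP.

Now for where the step leads. The geometry's own level gives a reaction energy of 11.2 kcal/mol at B3LYP-D3(BJ)/ma-def2-SVP (with p functions on hydrogen) in a conductor-like polarizable continuum model of water, in electronic energy, between the minima at the two ends of the path. The reference level gives a reaction energy of 13.4 kcal/mol at ωB97M-V/def2-TZVP//B3LYP-D3(BJ)/ma-def2-SVP (with p functions on hydrogen) in a conductor-like polarizable continuum model of water, in electronic energy, between the minima at the two ends of the path. The separated products stand at a reaction energy of 16.7 kcal/mol at ωB97M-V/def2-TZVP//B3LYP-D3(BJ)/ma-def2-SVP (with p functions on hydrogen) in a conductor-like polarizable continuum model of water, in electronic energy, between the separate, relaxed molecules of the two sides. For the energy of the whole reaction, the blind forecast of -7.0 kcal/mol for the reaction energy in electronic energy between the separate, relaxed molecules of the two sides at ωB97M-V/def2-TZVP//B3LYP-D3(BJ)/ma-def2-SVP (with p functions on hydrogen) in a conductor-like polarizable continuum model of water proved 23.7 kcal/mol too low.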